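In `COC(=O)[C:8]1=[CH:1][C@@H:7]2[C@](C)(C=O)C[C@H:4]1[O:3][C:5]2=O>>COC(=O)[C:8]1=[CH:4]C[C@@](C)(C=O)[CH:7]=[CH:1]1.O=[C:5]=[O:3]`, the ester group sits on C8, which is doubly bonded to C1 and singly bonded to C4. C7 bears one hydrogen and stands next to the quaternary carbon with its methyl and aldehyde groups. C4 bears one hydrogen and stands next to the methylene group that leads to the same quaternary carbon. The lactone bridge runs from C7 through the carbonyl carbon C5 and O3 to C4. C7-C5 and C4-O3 break, and the bridge leaves as carbon dioxide. In the drawn product, C7-C1 and C8-C4 have risen to double bonds, and C1-C8 drops to a single bond. O3-C5 rises to a double bond in the departing molecule.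

As drawn, from left to right, this step is a retro-Diels-Alder loss of carbon dioxide from the bicyclic adduct of a 2-pyrone and an alkene.

The forecaster pictured one transition state in which two sigma bonds would stretch before the new conjugation appeared. It reasoned that this stretching would make up the barrier. The forecaster reasoned that opening the cage and forming a very stable small molecule should outweigh trading two sigma bonds for two pi bonds. It concluded that the step should end below the reactant in electronic energy.

What follows is electronic energy at ωB97M-V/def2-TZVP on geometries from B3LYP-D3(BJ)/def2-SVP in the gas phase wherever nothing else is named, with each barrier counted from the reactant at its lowest located minimum. The climb to the saddle point comes out as a 37.1 kcal/mol barrier in electronic energy above the reactant at its lowest located minimum at ωB97M-V/def2-TZVP//B3LYP-D3(BJ)/def2-SVP in the gas phase. The blind forecast of 31.0 kcal/mol for the barrier in electronic energy above the reactant at its lowest located minimum at ωB97M-V/def2-TZVP//B3LYP-D3(BJ)/def2-SVP in the gas phase lies 6.1 kcal/mol under the calculated value.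

The same saddle point can be quoted in other kinds of energy. Zero-point energy enters first and yields a 34.4 kcal/mol barrier in electronic energy with zero-point energy above the reactant at its lowest located minimum at ωB97M-V/def2-TZVP//B3LYP-D3(BJ)/def2-SVP in the gas phase. The enthalpy of activation is the enthalpy of the saddle point minus that of the reactant, each being the electronic energy plus zero-point energy and thermal corrections. Next comes a 34.8 kcal/mol barrier in enthalpy above the reactant at its lowest located minimum at ωB97M-V/def2-TZVP//B3LYP-D3(BJ)/def2-SVP in the gas phase. The harmonic treatment then gives a 34.2 kcal/mol barrier in free energy (harmonic, 1 atm) above the reactant at its lowest located minimum at ωB97M-V/def2-TZVP//B3LYP-D3(BJ)/def2-SVP in the gas phase and a 34.2 kcal/mol barrier in free energy (harmonic, 1 M) above the reactant at its lowest located minimum at ωB97M-V/def2-TZVP//B3LYP-D3(BJ)/def2-SVP in the gas phase. The treatment of the low modes gives a 34.1 kcal/mol barrier in free energy (low modes after Grimme, 1 atm) above the reactant at its lowest located minimum at ωB97M-V/def2-TZVP//B3LYP-D3(BJ)/def2-SVP in the gas phase and a 34.1 kcal/mol barrier in free energy (low modes after Grimme, 1 M) above the reactant at its lowest located minimum at ωB97M-V/def2-TZVP//B3LYP-D3(BJ)/def2-SVP in the gas phase. On the geometry's own level, going from electronic energy to free energy (harmonic, 1 atm) at B3LYP-D3(BJ)/def2-SVP in the gas phase lowers the barrier, counted from the reactant at its lowest located minimum, by 2.9 kcal/mol.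

The choice of method is the next question. Across the methods, the barrier in electronic energy above the reactant at its lowest located minimum in the gas phase, always with the saddle point and the minima on both sides as optimised at B3LYP-D3(BJ)/def2-SVP, comes to 30.6 kcal/mol at B3LYP-D3(BJ)/def2-SVP, 30.3 kcal/mol at B3LYP/6-31G(d), 28.2 kcal/mol at B3LYP-D3(BJ)/def2-TZVP, 37.0 kcal/mol at M06-2X/6-311+G(d,p) and 37.1 kcal/mol at ωB97M-V/def2-TZVP. Going from B3LYP-D3(BJ)/def2-SVP to B3LYP/6-31G(d)//B3LYP-D3(BJ)/def2-SVP, in electronic energy in the gas phase, moves the barrier, counted from the reactant at its lowest located minimum, by 0.3 kcal/mol, which counts as about the same. Going from B3LYP-D3(BJ)/def2-SVP to B3LYP-D3(BJ)/def2-TZVP//B3LYP-D3(BJ)/def2-SVP, in electronic energy in the gas phase, lowers the barrier, counted from the reactant at its lowest located minimum, by 2.4 kcal/mol. Going from B3LYP-D3(BJ)/def2-SVP to M06-2X/6-311+G(d,p)//B3LYP-D3(BJ)/def2-SVP, in electronic energy in the gas phase, raises the barrier, counted from the reactant at its lowest located minimum, by 6.4 kcal/mol.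

The step leads to the diene and carbon dioxide. The path ends with a reaction energy in electronic energy between the minima at the two ends of the path at ωB97M-V/def2-TZVP//B3LYP-D3(BJ)/def2-SVP in the gas phase that comes to -5.5 kcal/mol. The geometry's level gives a reaction energy in electronic energy between the minima at the two ends of the path at B3LYP-D3(BJ)/def2-SVP in the gas phase that comes to -8.0 kcal/mol. The calculation closes on a reaction energy in electronic energy between the separate, relaxed molecules of the two sides at ωB97M-V/def2-TZVP//B3LYP-D3(BJ)/def2-SVP in the gas phase that comes to -2.0 kcal/mol. The blind forecast of -16.0 kcal/mol for the reaction energy in electronic energy between the separate, relaxed molecules of the two sides at ωB97M-V/def2-TZVP//B3LYP-D3(BJ)/def2-SVP in the gas phase lies 14.0 kcal/mol under the calculated value.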